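The bonds to make and break are read off the drawn step, `CC(=O)[C@H:5]([O:1][C:2](C)=[O:6])[CH2:4]c1ccccc1>>C[C:2]([OH:6])=[O:1].CC(=O)/[CH:5]=[CH:4]\c1ccccc1`: H4-O6 is new, and H4-C4 and C5-O1 are gone.

As drawn, from left to right, this step is an ester pyrolysis (syn elimination of an acid from a carboxylic or carbonic ester).

What stands on the left? One molecule, `C[C:2](=[O:6])[O:1][C@H:5]([CH2:4]c1ccccc1)C(C)=O`, an acetate ester in which the oxygen O1 links the acyl carbon C2 to C5. C5 is a stereocentre as drawn and carries an acetyl group. C4 is a methylene carbon carrying a phenyl ring, and H4 is one of its two hydrogens.

What stands on the right? Two molecules. One is acetic acid, `CC(=O)O`, and the other is the unsaturated ketone `CC(=O)/[CH:5]=[CH:4]\c1ccccc1`. In the ketone, the acetyl group on C5 and the phenyl ring on C4 stand cis across the new double bond, and the stereocentre of the reactant is gone.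

What becomes of the bonds between the heavy atoms of the reacting centre? C4-C5 rises to a double bond. In the acetate unit, O1-C2 rises to a double bond and C2-O6 drops to a single bond. The former carbonyl oxygen O6 ends as the hydroxyl oxygen of the acid, bearing the former H4, and O1 ends as the carbonyl oxygen of the acid.

Which atoms take part in the change? H4, O6, C2, O1, C5 and C4 form a ring of six atoms at the transition state.

Geometries, harmonic frequencies and energies are all computed at B3LYP-D3(BJ)/def2-SVP in the gas phase; throughout this class one molecule becomes two; both reaction energies are differences between the separate, relaxed molecules of the two sides, product side less reactant side.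

The electronic reaction energy of this step, 17.9 kcal/mol, becomes 16.0 kcal/mol with zero-point energy: the correction amounts to -1.9 kcal/mol.

Every vibration keeps some energy even at absolute zero, its zero-point energy; where one molecule splits, some of its vibrations turn into translation and rotation of the two parts, which takes from the product side's zero-point energy.

Over all 8,144 computed steps in which one molecule becomes two, whatever their class, none larger than 24 non-hydrogen atoms, the median correction is -3.8 kcal/mol, four in five from -5.0 kcal/mol to -2.4 kcal/mol; without a class to go by, the estimate is the electronic reaction energy less 3.8 kcal/mol, give or take 1.4 kcal/mol.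

Among 226 counted steps of this class the median correction is -3.0 kcal/mol; -3.5 kcal/mol to -2.4 kcal/mol holds four in five; this step lies over that range.

On a further step of the class the estimate of the reaction energy with zero-point energy is its electronic reaction energy less 3.0 kcal/mol, give or take 0.6 kcal/mol, that range's farthest reach from its median; such a margin covers the correction alone and says nothing of how accurate either reaction energy is.

Worked on this step, the rule by the count of molecules gives 14.1 kcal/mol; computed: 16.0 kcal/mol; 1.9 kcal/mol apart, outside the count's margin of 1.4 kcal/mol.

The class's rule yields 17.9 kcal/mol less 3.0 kcal/mol, that is 14.9 kcal/mol, and leaves 1.1 kcal/mol to the computed 16.0 kcal/mol: outside the class's margin of 0.6 kcal/mol; here the class's rule comes nearer.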